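I start with the ring in which the bonds change, and I write the step down to see it: `CC(C)/[CH:1]=[S+:7]/[O-:8].C[C:4]#[C:9]Br>>CC(C)[C@@H:1]1[S:7][O:8][C:9](Br)=[C:4]1C`. At the saddle point the reacting atoms form a ring of five: C1, S7, O8, C9 and C4. As drawn, from left to right, this step is a 1,3-dipolar cycloaddition of a sulfine (a thiocarbonyl oxide) to an alkyne.

Now I read the structures. C1 carries the isopropyl group and one hydrogen, and it is doubly bonded to S7. S7 carries the formal positive charge, O8 the formal negative one. In the alkyne, C4 carries the methyl group and C9 carries the bromine. Two bonds form: C1-C4 and O8-C9. C1-S7 drops to a single bond. C4-C9 is drawn triple on the left and double on the right.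

The drawing ends there. Energies need a level. The saddle point and the minima on both sides were optimised at B3LYP-D3(BJ)/def2-SVP. The other two levels are single points on those geometries. The level is B3LYP-D3(BJ)/def2-SVP in the gas phase and the energies are given in electronic energy, unless something else is named; a barrier is counted from the separated molecules.

I have three questions. How high is the barrier at the level of the geometry? What do the other two levels give on the same structures? How far does each stand from the first number?

I take the geometry's level to begin with. The calculation gives a barrier in electronic energy above the separated molecules at B3LYP-D3(BJ)/def2-SVP in the gas phase that comes to 14.0 kcal/mol. For the first single point I write down a barrier in electronic energy above the separated molecules at M06-2X/6-31G(d)//B3LYP-D3(BJ)/def2-SVP in the gas phase that comes to 17.7 kcal/mol. The second single point brings a barrier in electronic energy above the separated molecules at ωB97X-D/def2-TZVP//B3LYP-D3(BJ)/def2-SVP in the gas phase that comes to 27.0 kcal/mol.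

Now I turn to the two ends of the step. I begin again with the geometry's level and note a reaction energy of -67.7 kcal/mol in electronic energy between the separate, relaxed molecules of the two sides at B3LYP-D3(BJ)/def2-SVP in the gas phase. The first single point brings a reaction energy of -71.6 kcal/mol in electronic energy between the separate, relaxed molecules of the two sides at M06-2X/6-31G(d)//B3LYP-D3(BJ)/def2-SVP in the gas phase. The second one brings a reaction energy of -52.5 kcal/mol in electronic energy between the separate, relaxed molecules of the two sides at ωB97X-D/def2-TZVP//B3LYP-D3(BJ)/def2-SVP in the gas phase.

That leaves my third question, and I keep the same order. Set against B3LYP-D3(BJ)/def2-SVP, M06-2X/6-31G(d)//B3LYP-D3(BJ)/def2-SVP raises the barrier, counted from the separated molecules, by 3.6 kcal/mol, both in electronic energy in the gas phase. I treat the other single point the same way: set against B3LYP-D3(BJ)/def2-SVP, ωB97X-D/def2-TZVP//B3LYP-D3(BJ)/def2-SVP raises the barrier, counted from the separated molecules, by 12.9 kcal/mol, both in electronic energy in the gas phase.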